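`CC(C)(C)[N+:5]([BH3-:7])=[C:2](C)C`

Two methyl groups sit on C2, and a tert-butyl group sits on N5, the atom that joins C2 to boron. B7 bears three hydrogens, H7 among them, and the drawing places a formal negative charge on B7 and a formal positive charge on N5. The step as drawn is `CC(C)(C)[N+:5]([BH3-:7])=[C:2](C)C>>CC(C)(C)[N:5]([BH2:7])[CH:2](C)C`. Read across the arrow, H7-C2 forms, B7-H7 breaks, and C2-N5 drops to a single bond, while both formal charges are gone from the right-hand side.

As drawn, from left to right, this step is a hydride shift from boron to carbon in the Lewis adduct of a borane and an imine. The step starts from the Lewis adduct of the borane and the imine, and the B-N bond stays; this calculation treats that adduct alone, in the gas phase.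

The forecaster reasoned that the negative charge on boron would make H7 highly hydridic, so the transfer to C2 should be electronically easy. It reasoned that the two methyl groups on C2 would temper the pull of that carbon only slightly. The forecaster expected the main cost to be geometric, in bending the B7-H7 bond round onto C2. The tert-butyl group on N5 should add a little to that cost. The forecaster reasoned that the product would trade a boron-hydrogen bond and a carbon-nitrogen double bond for a carbon-hydrogen bond and a strong nitrogen-boron pi interaction. The forecaster expected the loss of charge separation to carry the step downhill.

Unless something else is named, an energy here is an electronic energy at ωB97M-V/def2-TZVP on geometries from B3LYP-D3(BJ)/def2-SVP in the gas phase, and a barrier is counted from the reactant at its lowest located minimum. The passage of H7 from B7 to C2 meets a 20.3 kcal/mol barrier in electronic energy above the reactant at its lowest located minimum at ωB97M-V/def2-TZVP//B3LYP-D3(BJ)/def2-SVP in the gas phase in the calculation. As for that climb, the blind forecast of 20.0 kcal/mol for the barrier in electronic energy above the reactant at its lowest located minimum at ωB97M-V/def2-TZVP//B3LYP-D3(BJ)/def2-SVP in the gas phase was 0.3 kcal/mol too low, which counts as a hit.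

Keeping the structures of the saddle point and of the minima on both sides as B3LYP-D3(BJ)/def2-SVP gave them, the barrier in electronic energy above the reactant at its lowest located minimum in the gas phase is 21.2 kcal/mol at B3LYP-D3(BJ)/def2-SVP, 21.3 kcal/mol at B3LYP/6-31G(d), 21.5 kcal/mol at B3LYP-D3(BJ)/6-31G(d), 19.9 kcal/mol at ωB97X-D/def2-SVP and 20.3 kcal/mol at ωB97M-V/def2-TZVP. The shifts can then be taken one by one. In electronic energy in the gas phase, the change from B3LYP-D3(BJ)/def2-SVP to B3LYP/6-31G(d)//B3LYP-D3(BJ)/def2-SVP moves the barrier, counted from the reactant at its lowest located minimum, by 0.1 kcal/mol, which counts as about the same. Next, in electronic energy in the gas phase, the change from B3LYP-D3(BJ)/def2-SVP to B3LYP-D3(BJ)/6-31G(d)//B3LYP-D3(BJ)/def2-SVP moves the barrier, counted from the reactant at its lowest located minimum, by 0.3 kcal/mol, which counts as about the same. For the last pairing, in electronic energy in the gas phase, the change from B3LYP-D3(BJ)/def2-SVP to ωB97X-D/def2-SVP//B3LYP-D3(BJ)/def2-SVP lowers the barrier, counted from the reactant at its lowest located minimum, by 1.3 kcal/mol.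

What remains is where the step leads: the former H7 stands on C2 in the product `BN(C(C)C)C(C)(C)C`. The step ends on a -24.3 kcal/mol reaction energy in electronic energy between the minima at the two ends of the path at ωB97M-V/def2-TZVP//B3LYP-D3(BJ)/def2-SVP in the gas phase. The calculation also holds a -24.8 kcal/mol reaction energy in electronic energy between the minima at the two ends of the path at B3LYP-D3(BJ)/def2-SVP in the gas phase. It further gives a -30.2 kcal/mol reaction energy in electronic energy between the separate, relaxed molecules of the two sides at ωB97M-V/def2-TZVP//B3LYP-D3(BJ)/def2-SVP in the gas phase. The blind forecast of -30.0 kcal/mol for the reaction energy in electronic energy between the separate, relaxed molecules of the two sides at ωB97M-V/def2-TZVP//B3LYP-D3(BJ)/def2-SVP in the gas phase was 0.2 kcal/mol too high, which counts as a hit.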